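The bonds to be made and broken can be read from `C[C:7](=O)[C:2]1(C)C[CH:6]1N.O[CH3:3]>>C[C:7](=O)[CH:6](N)C[CH:2](C)[CH2:3]O`: C6-C7, C2-H3 and C2-C3 form, while C6-C2, C3-H3 and C2-C7 break. That makes three bonds made and three broken in this step, and a careful reader checks each one against the drawing.

The ring of `C[C:7](=O)[C:2]1(C)C[CH:6]1N` has three members: C2, C6 and a methylene carbon. C2 carries a methyl group and the acetyl group, whose carbonyl carbon is C7, and C6 carries the amino group. In `C[C:7](=O)[CH:6](N)C[CH:2](C)[CH2:3]O` that ring is gone: C7 is bonded to C6, and C2 now holds the former H3 and C3, which were joined to each other in `CO`.

A drawing carries no energy. How high does the saddle point of this step lie? And how much does that number depend on the level of theory used?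

The saddle point and the minima on both sides were optimised at B3LYP-D3(BJ)/def2-SVP, and every other level here is a single point on those structures. Energies are given in electronic energy at B3LYP-D3(BJ)/def2-SVP in the gas phase, unless something else is named, and a barrier is counted from the separated molecules.

The geometry's own level gives a 76.9 kcal/mol barrier in electronic energy above the separated molecules at B3LYP-D3(BJ)/def2-SVP in the gas phase. A barrier belongs to the level that gave it, so a sceptic asks for another. A single point on those structures comes to an 87.4 kcal/mol barrier in electronic energy above the separated molecules at M06-2X/def2-TZVP//B3LYP-D3(BJ)/def2-SVP in the gas phase. What does a further level give? The calculation has an 84.3 kcal/mol barrier in electronic energy above the separated molecules at ωB97M-V/def2-TZVP//B3LYP-D3(BJ)/def2-SVP in the gas phase.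

How far does each single point lie from the geometry's own level? In electronic energy in the gas phase, the change from B3LYP-D3(BJ)/def2-SVP to M06-2X/def2-TZVP//B3LYP-D3(BJ)/def2-SVP raises the barrier, counted from the separated molecules, by 10.6 kcal/mol. For the remaining level, in electronic energy in the gas phase, the change from B3LYP-D3(BJ)/def2-SVP to ωB97M-V/def2-TZVP//B3LYP-D3(BJ)/def2-SVP raises the barrier, counted from the separated molecules, by 7.4 kcal/mol.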